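Which bonds have to be made and broken in `CC(C)C[C@@H:4]1[CH:5]=[CH:6][CH2:8][S@:9](=O)[O:2]1>>CC(C)C/[CH:4]=[CH:5]\[CH:6]=[CH2:8].O=[S:9]=[O:2]`, and what does each labelled atom bear on either side?

The bonds to break are C8-S9 and C4-O2, and every bond that is new in the products joins two atoms already bonded in the reactant. The step drawn here, read from left to right, is a retro-hetero-Diels-Alder loss of sulfur dioxide from a sultine to a diene. The sultine is a six-membered ring: C4, C5, C6 and C8 run in a chain of carbons, C8 is bonded to S9, S9 to O2, and O2 closes the ring on C4. C4 is a stereocentre bearing one hydrogen and the isobutyl group. C5 and C6 each bear one hydrogen and share the double bond of the ring. C8 is a methylene carbon. S9 is a stereocentre as well, bearing an oxygen outside the ring beside O2 and C8. As C8-S9 breaks and C4-O2 breaks, C6-C5 drops to a single bond, C8-C6 rises to a double bond, C5-C4 rises to a double bond, and O2-S9 rises to a double bond. The new diene ends in a methylene group at C8, and its other end, C4, keeps the isobutyl group on a double bond drawn Z. At the saddle point the reacting atoms form a ring of six atoms, and the shape is exo.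

One level throughout, B3LYP-D3(BJ)/def2-SVP, geometries and harmonic frequencies included; 298.15 K, an ideal gas at 1 atm; in this class one molecule passes through the saddle point; each barrier is taken from the reactant at its lowest located minimum. A Gibbs free energy of activation adds to the electronic barrier the changes in zero-point energy, thermal enthalpy and, times minus the temperature, entropy. The electronic barrier of this step, 21.3 kcal/mol, becomes 19.2 kcal/mol in free energy: the correction amounts to -2.1 kcal/mol. By itself the entropy term is -0.6 kcal/mol: on one molecule's way to the saddle point, translation and nearly all rotation stay as they were. Four in five of 324 counted steps of the class show a correction from -2.3 kcal/mol to -1.2 kcal/mol, median -1.9 kcal/mol; this step's correction lies inside that range. With only the electronic barrier of a further step in hand: take off 1.9 kcal/mol, keep 0.7 kcal/mol as margin; at least four of five counted steps lay inside. On this step the rule predicts 19.4 kcal/mol, the calculation finds 19.2 kcal/mol, 0.2 kcal/mol away, inside the margin.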